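How does this four-membered lactone come apart into two molecules, how high is its barrier, and how far does that height differ with the surroundings?

Start with the drawing, `C[C:5]1(C)[C:4](=O)[O:2][C@@H:3]1C1CC1`, and put the groups on their atoms. The reactant holds a four-membered ring of three carbons and one oxygen, and the ester linkage inside that ring makes it a lactone. C5 is a quaternary carbon: it carries two methyl groups and has ring bonds to C4 and C3. C4 is the carbonyl carbon, with its oxygen outside the ring, and it is joined to the ring oxygen O2. C3 is bonded to O2 and C5, and it carries one hydrogen and a cyclopropyl group; it is the one stereocentre in the drawing.

Now walk round the ring: C5, C4, O2, C3, and back to C5. That makes four ring bonds, and each is either kept or cut. The reaction as drawn is `C[C:5]1(C)[C:4](=O)[O:2][C@@H:3]1C1CC1>>C[C:5](C)=[C:4]=O.C1CC1[CH:3]=[O:2]`. The two fragments are the ketene `C[C:5](C)=[C:4]=O` and the aldehyde `[O:2]=[CH:3]C1CC1`. The ketene holds C5 and C4, with the two methyl groups and the carbonyl oxygen; the aldehyde holds C3 and O2, with the hydrogen and the cyclopropyl group. So the ring comes apart across two opposite bonds: C5-C3 breaks and O2-C4 breaks. The other two ring bonds stay in place, and each rises to a double bond: C5-C4 becomes the carbon-carbon double bond of the ketene, and C3-O2 becomes the carbonyl of the aldehyde. C4 now has two double bonds, one to C5 and one to its oxygen. C3 has three neighbours in the aldehyde, so the stereocentre is gone. The three-membered ring of the cyclopropyl group comes through untouched, and no atom bears a formal charge on either side of the arrow.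

The drawing leaves the height of the barrier open, and the calculation has to answer that.

Energies are electronic, at B3LYP-D3(BJ)/def2-SVP; the barrier is counted from the minimum at the reactant end of the path; each number in a solvent rests on single points at the gas-phase geometries and is set against the gas phase; 0.5 kcal/mol or less counts as about the same.

For this cleavage of the lactone the calculation finds a barrier of 52.6 kcal/mol in the gas phase.

The conductor-like model lowers the barrier by 1.1 kcal/mol in acetonitrile and lowers it by 0.5 kcal/mol in toluene: the second counts as about the same as in the gas phase.

SMD lowers the barrier by 1.0 kcal/mol in acetonitrile and lowers it by 0.5 kcal/mol in toluene: the second counts as about the same as in the gas phase.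

The conductor-like model and SMD lie within 0.5 kcal/mol of each other in the barrier, for each solvent.

Charges are IAO charges.

The labelled atoms are the four ring atoms as drawn, C3, C4, C5 and O2: C5-C3 and O2-C4 break, and C5-C4 and C3-O2 each rise to a double bond.

The labelled atoms bear about as much charge, whatever its sign, at the transition state as at the reactant end of the path.

In every 100 steps computed alike whose labelled atoms bear about as much charge, signs aside, at the transition state, acetonitrile in the conductor-like model lowers the barrier in 51, raises it in 16 and leaves it about the same in 33: this step belongs to the 51 with the lower barrier; in SMD acetonitrile lowers this step's barrier.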